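`CS[C:7](=[S:3])[O:2][c:4]1ccccc1-c1ccc(Br)cc1>>CS[C:7]([S:3][c:4]1ccccc1-c1ccc(Br)cc1)=[O:2]`

`CS[C:7](=[S:3])[O:2][c:4]1ccccc1-c1ccccc1Cl>>CS[C:7]([S:3][c:4]1ccccc1-c1ccccc1Cl)=[O:2]`

The two reactions shown share their class: either one, taken from left to right as drawn, is a 1,3 shift of an aryl group from oxygen to sulfur in O-aryl thiono compounds.

The 4-bromophenyl member and the 2-chlorophenyl member share one frame: on both sides of the arrow, C7 carries a sulfur with a methyl group on it, and the ring carbon next to C4 carries a second aryl ring. The left-hand side of each reaction is the O-aryl thiono compound, with the aryl ring attached through O2 and a carbon-sulfur double bond at C7. The right-hand side is its isomer, with the same aryl ring attached through S3 and a carbonyl group at C7. For both members, the right-hand side has the new C4-S3 bond, and the C4-O2 bond is gone. O2-C7 rises to a double bond, and C7-S3 drops to a single bond. The one group that changes is that second aryl ring. In the 4-bromophenyl member it is a 4-bromophenyl ring, with the bromine on the ring carbon across from the ring-to-ring bond. In the 2-chlorophenyl member it is a 2-chlorophenyl ring, with the chlorine on the ring carbon next to the ring-to-ring bond. On the left-hand side, this ring stands next to C4, the carbon bearing O2. On the right-hand side, it stands next to the same C4, now bearing S3. Each halogen lies further off, on the outer ring.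

Lower means more negative or less positive, and a lower member is named only where the two differ by more than 1.0 kcal/mol; for both members the reaction energy is taken between the reactant and the product, each at its lowest located minimum, right-hand side less left-hand side; what is compared throughout is the reaction energy at B3LYP-D3(BJ)/def2-SVP in the gas phase; the four numbers rest on the structures optimised at B3LYP-D3(BJ)/def2-SVP, on which the harmonic frequencies are computed at the same level; in the zero-point-corrected energy each molecule's electronic energy is raised by the zero-point energy of its harmonic vibrations. In electronic energy the reaction energy of the 4-bromophenyl member is -12.8 kcal/mol and that of the 2-chlorophenyl member -11.3 kcal/mol; the 4-bromophenyl member's reaction energy is the lower of the two, by 1.5 kcal/mol. For the reaction energy in the zero-point-corrected energy the calculation returns -13.3 kcal/mol for the 4-bromophenyl member and -12.0 kcal/mol for the 2-chlorophenyl member: the 4-bromophenyl member is lower in reaction energy by 1.3 kcal/mol. The difference, the 2-chlorophenyl member's reaction energy less the 4-bromophenyl member's, is itself a reaction energy: that of a formal exchange, the 2-chlorophenyl member's reaction run forwards and the 4-bromophenyl member's run backwards. As the kind of energy changes, the 4-bromophenyl member's reaction energy shifts by -0.5 kcal/mol, the 2-chlorophenyl member's by -0.7 kcal/mol; the difference was +1.5 kcal/mol and becomes +1.3 kcal/mol: a change of 0.2 kcal/mol. For 160 counted pairs from 145 reactions of the class, this change of the kind of energy shifts a reaction energy by 0.6 kcal/mol and the difference within a pair by 0.1 kcal/mol, median sizes; in eight pairs out of ten the difference changes by at most 0.1 kcal/mol; ranking is possible in electronic energy for 60 pairs: in the zero-point-corrected energy the ranking comes out the same in 57, opposite in none, too close to call in 3; this pair is one of the pairs counted for the class. For one more pair from the class, the difference in the zero-point-corrected energy can be put equal to the one in electronic energy, a rule that is off by 0.1 kcal/mol or less eight times out of ten; the lower member stays the lower in 57 of 60 pairs that can be ranked; single reaction energies are shifted at least twice as much, 0.6 kcal/mol against 0.1 kcal/mol in the median; the accuracy of the harmonic treatment is not what these counts test. In this pair the difference changes by 0.2 kcal/mol, outside the rule's 0.1 kcal/mol; in electronic energy as in the zero-point-corrected energy, the lower reaction energy belongs to the 4-bromophenyl member.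

How often such an estimate holds was counted on some computed cases of the class; for further cases it may hold less often.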